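The diene `CC/[CH:5]=[CH:8]/[C:2](C)=[CH2:6]` carries an ethyl group on C5, one end of its four-carbon chain, and a methyl group on the inner carbon C2; the other end, C6, is a methylene, and C8 bears one hydrogen. Its partner is ethene, `[CH2:4]=[CH2:9]`, with only hydrogens on C4 and C9, and the two give `CC[C@H:5]1[CH:8]=[C:2](C)[CH2:6][CH2:4][CH2:9]1`. The step drawn here, read from left to right, is a Diels-Alder reaction. Two bonds form: C6-C4 joins the methylene end of the diene to one ethene carbon, and C5-C9 joins the ethyl-bearing end to the other. C6-C2, C8-C5 and C4-C9 each drop to a single bond, and C2-C8 rises to a double bond. New in the product is a six-membered carbon ring, in which C5 is a stereocentre as drawn, bearing one hydrogen and the ethyl group, while C6, C4 and C9 are methylenes. One level throughout, B3LYP-D3(BJ)/def2-SVP, gas phase, geometries and harmonic frequencies included; in this class two molecules meet at the saddle point; each barrier is taken from the separated molecules. A barrier with zero-point energy is the electronic barrier plus the change in the energy that vibrations retain at absolute zero. With zero-point energy the barrier of this step reads 18.6 kcal/mol, in electronic energy 16.9 kcal/mol: they differ by the correction, +1.7 kcal/mol. In the 3,922 steps counted for this class the median correction is +1.7 kcal/mol, four in five from +1.3 kcal/mol to +2.1 kcal/mol; this step's correction lies inside that range. A margin of 0.4 kcal/mol around the electronic barrier plus 1.7 kcal/mol took in at least four in five of these steps: keep it for a further step. 16.9 kcal/mol plus 1.7 kcal/mol makes 18.6 kcal/mol; computed: 18.6 kcal/mol; the gap, 0.0 kcal/mol, lies inside the margin.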